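Two bonds have to be broken in `C1CC1[C@@H]1C[C@H:6]2[CH:1]=[CH:9][C@@H:3]1[N:4]=[N:2]2>>C1CC1[C@@H]1C[CH:6]=[CH:1][CH:9]=[CH:3]1.[N:2]#[N:4]`: C6-N2 and N4-C3. Nothing has to be made between atoms that start out unbonded. The reactant holds a six-membered carbon ring in which C6, C1, C9 and C3 stand in a row, and a methine carbon and a methylene carbon close the ring from C3 back to C6. C1 and C9 share a double bond. N2 is bonded to C6 and N4 to C3, and the two nitrogens share a double bond, so C3, N4, N2, C6, C1 and C9 make up a second six-membered ring. C3 and C6 each carry one hydrogen. The methine carbon next to C3 carries a cyclopropyl group, and the methylene carbon stands next to C6. Loss of both bonds frees the two nitrogens as dinitrogen, in which N2-N4 rises to a triple bond. In the carbon ring, C9-C1 drops to a single bond, while C6-C1 and C3-C9 each rise to a double bond. The ring left behind is a diene, in which C6 and C3 each bear one hydrogen and no nitrogen. We have computed 37 reactions of this reaction's class ourselves and counted them into a card (the numbers of one class's reactions, counted together); as drawn, each of them is a retro-Diels-Alder loss of dinitrogen from the bridged adduct of an azine and an alkene or allene; without exception they start from the adduct of 3-methyl-1,2,4,5-tetrazine, pyridazine or a 1,2,4-triazine, and ethene, a monosubstituted alkene, an (E)-1,2-disubstituted alkene, a 1,1-disubstituted alkene or a cyclopropene; their size: 9 to 12 non-hydrogen atoms in all. Energies are electronic energies at ωB97M-V/def2-TZVP//B3LYP-D3(BJ)/def2-SVP in the gas phase; a barrier counts from the minimum at the reactant end of the path. The card's barriers have a median of 10.0 kcal/mol; eight of ten lie between 8.8 kcal/mol and 11.4 kcal/mol. With each member left out in turn, the median of the others misses its barrier by 0.8 kcal/mol on the mean and comes within two kcal/mol for 92% of them. Without this reaction in the count the card's median, its estimate, is 10.0 kcal/mol. The calculation on this reaction itself puts the barrier at 10.3 kcal/mol. This reaction's barrier falls inside the span of eight of ten of the card's barriers. By 0.3 kcal/mol the estimate is too low: a miss smaller than the card's mean error, 0.8 kcal/mol. The two breaking bonds go by length on the card: the shorter of each reaction with the shorter ones, the longer with the longer; at the saddle point, eight of ten of the card's reactions show the shorter breaking bond (N4-C3 here) at 1.79 Å to 1.82 Å; estimate 1.81 Å, calculation 1.82 Å; eight of ten of the card's reactions show the longer breaking bond (C6-N2 here) at 1.81 Å to 1.84 Å; estimate 1.83 Å, calculation 1.83 Å.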